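Student: What actually happens to the atoms in this step, `C[C:2]#[CH:7].COC(=O)c1ccc([S:3][OH:6])cc1>>COC(=O)c1ccc([S@@:3]([C:2](C)=[CH2:7])=[O:6])cc1`?

Tutor: Does this change run as a single event, and how far has each bond come at the top of the path? Let us begin with the drawing. As drawn, from left to right, this step is a syn addition of a sulfenic acid to an alkyne over five centres, giving the vinyl sulfoxide. Partner A is `[CH:7]#[C:2]C`, which bears C2 and C7, and partner B is `COC(=O)c1ccc([S:3][OH:6])cc1`, which bears S3, O6 and H6. In partner A, a triple bond joins C2 and C7; C2 carries a methyl group and C7 carries a hydrogen. In partner B, S3 stands on a benzene ring with an ester group at the opposite ring position, and S3 is joined to O6, which holds H6.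

Now compare the two sides of the arrow. H6 leaves oxygen for C7, and sulfur attaches to C2, the carbon with the methyl group. So C7-H6 forms, C2-S3 forms and O6-H6 breaks. The triple bond between C2 and C7 appears as a double bond in the product, and sulfur keeps its oxygen, now drawn with a double bond.

Three questions are open. How long are these bonds at the transition state? How far has each travelled? Which partner gives electrons to the other?

Start with the lengths. The optimised structure has 1.38 Å for C7-H6 and 2.46 Å for C2-S3 and 1.22 Å for O6-H6 at the transition state. The ends of the path give the scale: an O6-H6 distance of 0.98 Å at the reactant end of the path, a C7-H6 distance of 1.09 Å at the product end of the path and a C2-S3 distance of 1.84 Å.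

Distances alone leave the second question open, so we turn to the bonding. Charges are IAO charges and bond orders are Wiberg bond orders in the IAO basis, at B3LYP-D3(BJ)/def2-SVP. On the side of the moving hydrogen, O6-H6 has covered 44% of the way to its product bond order at the transition state, and C7-H6 has covered 43% of the way to its product bond order. C2-S3 has covered 38% of the way to its product bond order, and at the transition state, C7-H6 and C2-S3 are about equally far along. On average the three forming and breaking bonds stand at 42% of their change in bond order at the transition state, with a synchronicity of 0.96 at the transition state. The transition state is central. Does the path split into separate stages? Along the path the bonds change in one stage, and along the path O6-H6 and C7-H6 change together.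

Next, the electrons. Among the frontier orbitals, the gap from the HOMO of partner B to the LUMO of partner A at B3LYP-D3(BJ)/def2-SVP, 7.5 eV, is larger than the gap from the HOMO of partner A to the LUMO of partner B at B3LYP-D3(BJ)/def2-SVP, 5.9 eV. In the charges, partner B has given up 0.07 e of charge at the transition state, and partner A has taken up 0.07 e of charge at the transition state. The sulfur of partner B carries a charge of 0.42 e on S3 at the reactant end of the path and a charge of 0.63 e on S3 at the transition state.

What remains is the height of the climb and the end of the step. Unless something else is named, barriers are counted from the complex of the two partners and given in enthalpy, in the gas phase, at ωB97M-V/def2-TZVP//B3LYP-D3(BJ)/def2-SVP. The calculation gives a barrier that comes to 17.8 kcal/mol in enthalpy above the complex of the two partners at ωB97M-V/def2-TZVP//B3LYP-D3(BJ)/def2-SVP in the gas phase. Where does the step end? The path closes with a reaction energy of -19.2 kcal/mol in enthalpy between the minima at the two ends of the path at ωB97M-V/def2-TZVP//B3LYP-D3(BJ)/def2-SVP in the gas phase.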